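The allene `C=[C:2]=[CH:4]C` carries a methyl group and a hydrogen on its terminal carbon C4, and C4 is doubly bonded to the central carbon C2, which bears a methylene end through its second double bond. In the acid `C[CH2:9][C:7](=O)O`, C7 bears the carbonyl oxygen and the hydroxyl group, and its neighbour C9 is a methylene carrying a methyl group. The step as drawn is `C=[C:2]=[CH:4]C.C[CH2:9][C:7](=O)O>>C=[C:2]([C@@H:4](C)[C:7](=O)O)[CH2:9]C`. Read off these structures, C9-C2 forms, C7-C4 forms, C9-C7 breaks and C4-C2 drops to a single bond. The atoms C2, C4, C7 and C9 make up a ring of four atoms at the transition state.

The forecaster judged four-centre processes of this kind electronically unfavourable. It reasoned that a strong carbon-carbon sigma bond must be cleaved in a single transition state. The forecaster thought that the new bonds would offset the cost of stretching C9-C7 too late, and it expected the barrier to carry that cost. The forecaster reasoned that the two oxygens on C7 would make that carbon the acceptor of the positive end of the breaking bond. It expected the pi density of the allene to be drawn toward C7 and to be most available at C4, so C7-C4 should advance ahead of C9-C2. The forecaster argued that C9-C7 should be largely broken before either new bond would be well developed, so the transition state should lie late. The forecaster concluded that C9-C2 would close only beyond the saddle point, and it expected two recognisable stages, cleavage with the first bond formation and then closure of C9-C2.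

Throughout what comes now, barriers are counted from the complex of the two partners; unless something else is named they are given in electronic energy, in the gas phase, at B3LYP-D3(BJ)/def2-SVP. Likewise, by bond order is meant the Wiberg bond order in the IAO basis.

Where does the transition state lie? The transition state lies at 47% of the stretch of the path in which the bonds change. The climb to it comes out as a barrier in electronic energy above the complex of the two partners at ωB97M-V/def2-TZVP//B3LYP-D3(BJ)/def2-SVP in the gas phase that comes to 92.5 kcal/mol. The path's own figure is a barrier in electronic energy above the complex of the two partners at B3LYP-D3(BJ)/def2-SVP in the gas phase that comes to 92.0 kcal/mol. The blind forecast of 72.0 kcal/mol for the barrier in electronic energy above the complex of the two partners at B3LYP-D3(BJ)/def2-SVP in the gas phase lies 20.0 kcal/mol under the calculated value. On the position of the saddle point, the blind forecast that the transition state would be late does not hold: the three forming and breaking bonds have made 45% of their change in bond order at the transition state, on average: by that measure (under 40% early, over 60% late) it is central; where it lies on the way, in per cent of the stretch, is another measure.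

The bonds to look at are C9-C2, C7-C4 and C9-C7. 51% into the stretch of the path in which the bonds change, the electronic energy at B3LYP-D3(BJ)/def2-SVP in the gas phase stands at 90.9 kcal/mol above the complex of the two partners; C9-C2 is 2.29 Å long (bond order 0.32), C7-C4 is 1.60 Å long (0.79), C9-C7 is 1.85 Å long (0.52). Do the bonds change together or one after the other? The blind forecast that C7-C4 would change before C9-C2 along the path holds: along the path C9-C2 lags behind C7-C4. For the breaking bond C9-C7, along the path C7-C4 changes before C9-C7. The blind forecast that C9-C7 would be largely broken before either new bond was well developed does not hold. How many stages does the path have? The blind forecast that the path would run in two stages does not hold: the path runs in one stage.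

Turning again to C9-C2 and its two companions, 96% into the stretch of the path in which the bonds change, the electronic energy at B3LYP-D3(BJ)/def2-SVP in the gas phase stands at 23.0 kcal/mol above the complex of the two partners; C9-C2 is 1.88 Å long (bond order 0.89), C7-C4 is 1.51 Å long (0.93), C9-C7 is 2.33 Å long (0.04). The point at 96% of that stretch is not the path's end: its energy stands 51.3 kcal/mol above the minimum at the product end of the path. The calculation gives a reaction energy of -28.3 kcal/mol in electronic energy between the minima at the two ends of the path at B3LYP-D3(BJ)/def2-SVP in the gas phase.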